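How do I read this step from its structures, and what barrier belongs to it?

Begin with the groups on the reacting atoms, as drawn: `O=[C:1]=[CH:3]Cl.C1C[CH:9]=[CH:5]O1>>O=[C:1]1[C@H:3](Cl)[C@H:9]2CCO[C@@H:5]12`. As drawn, from left to right, this step is a [2+2] cycloaddition of a ketene with an alkene to a cyclobutanone.

In the ketene, C1 is the central carbon. It carries a doubly bonded oxygen and a double bond to C3, and it bears no hydrogen. C3, at the other end of that double bond, bears a chlorine and one hydrogen.

The second molecule is a five-membered ring of one oxygen and four carbons, with its one double bond between C5 and C9. C5 is joined directly to the ring oxygen and bears one hydrogen. C9 is joined to a ring methylene group and also bears one hydrogen. A second methylene group links the first one to the ring oxygen.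

Now the bonds. Two new bonds form. C3-C9 joins the chlorine-bearing carbon of the ketene to the alkene carbon on the methylene side. C1-C5 joins the central ketene carbon to the alkene carbon on the oxygen side. C3-C1 drops to a single bond, and C5-C9 drops to a single bond.

What is new in the product is a four-membered ring of C1, C3, C9 and C5, fused to the five-membered ring along C5-C9. C1 is its ketone carbon, and the chlorine stays on C3. The product is drawn with defined configurations at C3, C9 and C5.

Electronic energies in the gas phase, barriers from the separated molecules; both levels on geometries from B3LYP-D3(BJ)/def2-SVP. The barrier of this step: 16.4 kcal/mol at B3LYP-D3(BJ)/def2-SVP; 22.1 kcal/mol at ωB97M-V/def2-TZVP; the move, +5.7 kcal/mol. The class's own record, 87 steps computed alike: a median move of +5.5 kcal/mol, eight of ten from +4.8 kcal/mol to +6.7 kcal/mol: this step lies inside that span. Add the class's median to a barrier at B3LYP-D3(BJ)/def2-SVP: in eight of ten or more of these steps the sum lay within 1.2 kcal/mol of the barrier at ωB97M-V/def2-TZVP; on a next step of the class allow for as much. This step's own sum, 21.9 kcal/mol, misses its barrier at ωB97M-V/def2-TZVP by 0.2 kcal/mol: within the allowance; with nothing added the two barriers lie 5.7 kcal/mol apart; this step is itself among the 87 steps counted.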